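Bonds to keep track of in `CC(=O)c1ccc([C:1]#[N+:7][N-:9][CH:4]=[CH2:6])cc1>>CC(=O)c1ccc([C:1]2=[N:7][N:9]=[CH:4][CH2:6]2)cc1`: C1-C6 has to be made, while C1-N7, N9-C4, C4-C6 and N9-N7 are the existing bonds on the list, and no link between atoms is lost as drawn.

The step drawn here, read from left to right, is a 1,5-electrocyclisation of an N-vinyl nitrile imine.

Start with the reactant, `[CH2:6]=[CH:4][N-:9][N+:7]#[C:1]c1ccc(C(C)=O)cc1`. It is one open chain carried on a benzene ring. C1 is the chain's carbon end: it bears the benzene ring directly and has no hydrogen. C1 is triple-bonded to N7, which carries the formal plus charge. N7 is singly bonded to N9, which carries the formal minus charge. N9 is singly bonded to C4, a carbon with one hydrogen, and C4 is double-bonded to C6, the methylene end of the chain with two hydrogens. Para to C1 on the benzene ring stands an acetyl group, and none of its atoms has a label; it is drawn the same on both sides.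

Now the changes. C1-C6 forms and joins the two ends of the chain. C1-N7 goes from a triple bond as drawn to a double bond. N9-C4 rises to a double bond. C4-C6 drops to a single bond. N9-N7 is drawn single on both sides. The product, `CC(=O)c1ccc([C:1]2=[N:7][N:9]=[CH:4][CH2:6]2)cc1`, is neutral as drawn, with both formal charges gone, and its new feature is a five-membered ring of C1, N7, N9, C4 and C6. In that ring C1 bears the benzene ring, C4 has its one hydrogen, and C6 is a ring methylene between C1 and C4.

Gas phase, electronic energies, barriers from the reactant at its lowest located minimum; the geometries come from B3LYP-D3(BJ)/def2-SVP.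

20.4 kcal/mol at B3LYP/def2-SVP, 18.5 kcal/mol at B3LYP-D3(BJ)/def2-SVP: this step's barrier moves by -1.9 kcal/mol between the two.

Of its class 99 steps are computed alike: for them that move has a median of -1.5 kcal/mol, and eight of ten lie between -2.0 kcal/mol and -0.7 kcal/mol: this step lies inside that span.

In eight of ten or more of these steps the class's median, added to the barrier at B3LYP/def2-SVP, gave the barrier at B3LYP-D3(BJ)/def2-SVP to within 0.8 kcal/mol: on a next step of the class computed alike allow for that much.

For this step too the sum came within the allowance: 18.9 kcal/mol, 0.4 kcal/mol from its barrier at B3LYP-D3(BJ)/def2-SVP; without the median added the miss is 1.9 kcal/mol; this step is itself among the 99 steps counted.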